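`C/[N+:2]([CH2-:8])=[CH:7]/C#N.FC(F)(F)C(F)(F)[CH:9]=[CH2:4]>>C[N:2]1[CH2:8][CH2:4][C@@H:9](C(F)(F)C(F)(F)F)[C@@H:7]1C#N`

`C/[N+:2]([CH2-:8])=[CH:7]/C#N.C1CC1[CH:9]=[CH2:4]>>C[N:2]1[CH2:8][CH2:4][C@@H:9](C2CC2)[C@@H:7]1C#N`

Taken from left to right as drawn, the one reaction is a 1,3-dipolar cycloaddition of an azomethine ylide to an alkene and so is the other.

In both reactions the left-hand side holds the azomethine ylide `C/[N+:2]([CH2-:8])=[CH:7]/C#N`, in which N2 bears a methyl group and a positive formal charge, C8 is a methylene end with a negative formal charge, and C7, doubly bonded to N2, bears a cyano group. Its partner is an alkene in which a terminal methylene carbon, C4, is doubly bonded to C9: `FC(F)(F)C(F)(F)[CH:9]=[CH2:4]` in the pentafluoroethyl member and `C1CC1[CH:9]=[CH2:4]` in the cyclopropyl member. Each right-hand side is one molecule with a five-membered ring that holds one nitrogen atom: `C[N:2]1[CH2:8][CH2:4][C@@H:9](C(F)(F)C(F)(F)F)[C@@H:7]1C#N` in the pentafluoroethyl member and `C[N:2]1[CH2:8][CH2:4][C@@H:9](C2CC2)[C@@H:7]1C#N` in the cyclopropyl member. The ring runs from N2 through C8, C4, C9 and C7 back to N2. In both members two bonds form, C7-C9 and C8-C4, and C9-C4 drops to a single bond. The double bond at N2 is gone, and neither N2 nor C8 carries a formal charge on the right-hand side. The one group changed is the substituent on C9: a pentafluoroethyl group in the pentafluoroethyl member, a cyclopropyl group in the cyclopropyl member. On the left-hand side this group sits directly on C9, an alkene carbon and one of the atoms whose bonds change. On the right-hand side it remains on C9, now a ring carbon bonded to both C4 and C7.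

Lower means more negative or less positive, and a lower member is named only where the two differ by more than 1.0 kcal/mol; for both members the reaction energy is taken between the separate, relaxed molecules of the two sides, right-hand side less left-hand side; only the kind of energy changes; level and medium stay B3LYP-D3(BJ)/def2-SVP and the gas phase; reactants and products keep the structures optimised at B3LYP-D3(BJ)/def2-SVP, where their harmonic frequencies are computed as well; the conditions behind a free energy are an ideal gas at 1 atm for each molecule, and 298.15 K; a product that is one molecule has less free motion than the two reactants had, and only the free energy counts that loss of entropy. In electronic energy the pentafluoroethyl member shows a reaction energy of -60.3 kcal/mol, the cyclopropyl member one of -57.1 kcal/mol, so that the pentafluoroethyl member lies 3.2 kcal/mol lower. The pentafluoroethyl member's reaction energy in free energy amounts to -39.9 kcal/mol, the cyclopropyl member's to -38.0 kcal/mol; the two differ by 1.9 kcal/mol, with the pentafluoroethyl member the lower. The cyclopropyl member's reaction energy less the pentafluoroethyl member's equals the energy of an exchange on paper, in which the cyclopropyl member's reaction runs forwards and the pentafluoroethyl member's backwards. As the kind of energy changes, the pentafluoroethyl member's reaction energy shifts by +20.4 kcal/mol, the cyclopropyl member's by +19.1 kcal/mol; the difference was +3.2 kcal/mol and becomes +1.9 kcal/mol: a change of 1.3 kcal/mol. Within the class (381 counted pairs from 354 reactions), the median sizes are 18.6 kcal/mol for the shift of a reaction energy and 0.5 kcal/mol for the change of a difference; in eight pairs out of ten the change stays at 1.0 kcal/mol or less; a lower member is named in electronic energy in 298 pairs; in free energy that member stays lower in 278, gives way in none, and the call is too close in 20; that count includes this pair. For one more pair from the class, no correction is applied: the difference in electronic energy is taken over in free energy, and eight times out of ten that misses by 1.0 kcal/mol or less; the ranking is kept in 278 of 298 ranked pairs; single reaction energies are shifted at least twice as much, 18.6 kcal/mol against 0.5 kcal/mol in the median; the counts compare one setting with the other and give no verdict on the harmonic treatment. The rule, applied to this pair, misses by 1.3 kcal/mol, outside the 1.0 kcal/mol allowed; in electronic energy as in free energy, the lower reaction energy belongs to the pentafluoroethyl member.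

How often such an estimate holds was counted on some computed cases of the class; for further cases it may hold less often.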